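In `[CH2:8]=[N+:9]=[N-:7].COC[C:3]#[CH:2]>>COC[C:3]1=[CH:2][CH2:8][N:9]=[N:7]1`, the alkyne carbon C2 carries one hydrogen and the alkyne carbon C3 carries a methoxymethyl group. In the other partner, C8 is a methylene end bonded to N9, and N7 is the terminal nitrogen with no group on it.

As drawn, from left to right, this step is a 1,3-dipolar cycloaddition of a diazo compound to an alkyne.

Which bonds change? Two bonds form, C8-C2 and N7-C3, and the product holds a five-membered ring. In the same step C8-N9 drops to a single bond, and C2-C3 drops from a triple to a double bond.

How high should the climb be? The forecaster reasoned that the oxygen of the methoxymethyl group stood one atom away from the triple bond. It reasoned that this group would neither conjugate nor withdraw strongly. The alkyne should then behave close to an unactivated terminal alkyne. The barrier should lie above those of electron-poor alkenes or alkynes, given a weak frontier-orbital interaction. The forecaster expected a strongly negative reaction energy, with two pi bonds traded for two sigma bonds.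

For the numbers from here on, unless something else is named, barriers are counted from the separated molecules and given in electronic energy, in the gas phase, at ωB97M-V/def2-TZVP//B3LYP-D3(BJ)/def2-SVP. The calculation arrives at a 14.7 kcal/mol barrier in electronic energy above the separated molecules at ωB97M-V/def2-TZVP//B3LYP-D3(BJ)/def2-SVP in the gas phase. The blind forecast of 20.0 kcal/mol for the barrier in electronic energy above the separated molecules at ωB97M-V/def2-TZVP//B3LYP-D3(BJ)/def2-SVP in the gas phase came out 5.3 kcal/mol too high.

What happens to that figure as the kind of energy changes? Zero-point energy comes in next, with a 16.2 kcal/mol barrier in electronic energy with zero-point energy above the separated molecules at ωB97M-V/def2-TZVP//B3LYP-D3(BJ)/def2-SVP in the gas phase. Enthalpy brings a 15.5 kcal/mol barrier in enthalpy above the separated molecules at ωB97M-V/def2-TZVP//B3LYP-D3(BJ)/def2-SVP in the gas phase. Free energy brings a 27.1 kcal/mol barrier in free energy (harmonic, 1 atm) above the separated molecules at ωB97M-V/def2-TZVP//B3LYP-D3(BJ)/def2-SVP in the gas phase.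

The treatment of low modes after Grimme gives each vibration an entropy between that of a harmonic oscillator and that of a free rotor, closer to the rotor the softer the vibration, and it leaves zero-point energy and enthalpy harmonic. This treatment yields a 27.6 kcal/mol barrier in free energy (low modes after Grimme, 1 atm) above the separated molecules at ωB97M-V/def2-TZVP//B3LYP-D3(BJ)/def2-SVP in the gas phase. The other standard state gives a 25.2 kcal/mol barrier in free energy (harmonic, 1 M) above the separated molecules at ωB97M-V/def2-TZVP//B3LYP-D3(BJ)/def2-SVP in the gas phase. With the low modes treated after Grimme, that state gives a 25.7 kcal/mol barrier in free energy (low modes after Grimme, 1 M) above the separated molecules at ωB97M-V/def2-TZVP//B3LYP-D3(BJ)/def2-SVP in the gas phase.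

From where is the climb counted? The path itself starts at a complex of the two partners. From that minimum the calculation has a 17.3 kcal/mol barrier in electronic energy above the complex of the two partners at ωB97M-V/def2-TZVP//B3LYP-D3(BJ)/def2-SVP in the gas phase. The same starting point gives a 21.7 kcal/mol barrier in free energy (harmonic, 1 atm) above the complex of the two partners at ωB97M-V/def2-TZVP//B3LYP-D3(BJ)/def2-SVP in the gas phase. How far apart do the two zeros lie? Counted from the complex of the two partners the barrier in electronic energy at B3LYP-D3(BJ)/def2-SVP in the gas phase is 3.5 kcal/mol higher than counted from the separated molecules. Keep basis-set superposition in mind: with a double-zeta basis, partners that sit close use each other's basis functions, so the complex and the saddle point both come out a few kcal/mol too low relative to the separated molecules.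

Where does the step lead? The step has a reaction energy that comes to -58.9 kcal/mol in electronic energy between the separate, relaxed molecules of the two sides at ωB97M-V/def2-TZVP//B3LYP-D3(BJ)/def2-SVP in the gas phase. The blind forecast of -42.0 kcal/mol for the reaction energy in electronic energy between the separate, relaxed molecules of the two sides at ωB97M-V/def2-TZVP//B3LYP-D3(BJ)/def2-SVP in the gas phase came out 16.9 kcal/mol too high. The path has a reaction energy that comes to -55.6 kcal/mol in electronic energy between the minima at the two ends of the path at ωB97M-V/def2-TZVP//B3LYP-D3(BJ)/def2-SVP in the gas phase. It also has a reaction energy that comes to -52.9 kcal/mol in electronic energy between the minima at the two ends of the path at B3LYP-D3(BJ)/def2-SVP in the gas phase.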